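`Clc1ccc(C[C:7]#[CH:5])cc1.C1CO[BH:8]O1`

The bonds to be made are C5-B8 and C7-H8, and the bond to be broken is B8-H8, in the reaction `Clc1ccc(C[C:7]#[CH:5])cc1.C1CO[BH:8]O1>>Clc1ccc(C/[CH:7]=[CH:5]/[B:8]2OCCO2)cc1`. The step drawn here, read from left to right, is a hydroboration of an alkyne by a free monomeric borane, boron and hydrogen adding to one side over four centres. On the left stand two separate molecules. The alkyne has a benzene ring with a chlorine atom on one ring carbon and, para to it, a methylene group; that methylene carbon is bonded to C7, and C7 is joined to C5 by a triple bond. C5 is the end of the chain and carries one hydrogen. The borane is a five-membered ring made of B8, two oxygen atoms and two methylene carbons, with both oxygen atoms bonded to B8; H8 is the third atom on B8, which bears no formal charge. The right side holds a single molecule containing the atoms of both. H8 passes from B8 to C7, and C7 carries the former H8, the methylene group and C5. The new C5-B8 bond places the boron ring at the end of the chain, where C5 carries B8, its own hydrogen and C7. On the product side B8 is bonded to C5 and to the two ring oxygen atoms. C5-C7, a triple bond on the left, is a double bond on the right. As drawn, the methylene group on C7 and B8 on C5 lie on opposite sides of that double bond. Each reaction energy is taken between the separate, relaxed molecules of the two sides; the comparison is of electronic energies in the gas phase; the geometries come from B3LYP-D3(BJ)/def2-SVP and stay the same at both levels. This step's reaction energy reads -49.5 kcal/mol at B3LYP/def2-SVP and -53.4 kcal/mol at B3LYP-D3(BJ)/def2-SVP: a shift of -3.9 kcal/mol. Within the class, over 155 counted steps, the shift has its median at -5.3 kcal/mol; -7.7 kcal/mol to -4.1 kcal/mol holds eight of ten; among those counted, this step lies over that span. Given a further step of the class, its reaction energy at B3LYP/def2-SVP less 5.3 kcal/mol stands for the one at B3LYP-D3(BJ)/def2-SVP, with a margin of 2.4 kcal/mol (how far that span reaches from its median); the margin tells how well the one level can stand in for the other in this class, not how accurate either is. For this step the rule yields -49.5 kcal/mol less 5.3 kcal/mol, that is -54.8 kcal/mol, where B3LYP-D3(BJ)/def2-SVP gives -53.4 kcal/mol, 1.4 kcal/mol away, inside the margin; without the median shift the two values lie 3.9 kcal/mol apart; a step beyond the span's end nearer the median can still lie inside the margin, which is the span's longer side.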